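In `C[C:9]#[N+:2][N-:1]/[C:4](C)=[N:8]/C1CC1>>C[c:9]1[n:2][n:1][c:4](C)[n:8]1C1CC1`, a methyl group sits on C9, a second methyl group sits on C4, and a cyclopropyl group sits on N8, attached through one of its ring carbons. The step drawn here, read from left to right, is a ring closure of an N-imidoyl nitrile imine to a 4H-1,2,4-triazole. The reactant is an open chain of five atoms, C9, N2, N1, C4 and N8 in that sequence. C9 is joined to N2 by a triple bond. N2 carries a formal positive charge and N1 a formal negative charge. N1 is joined to C4 by a single bond, and C4 is joined to N8 by a double bond. The two ends of this chain, C9 and N8, are the atoms that become bonded. The product is a neutral five-membered ring of three nitrogen atoms and two carbon atoms. C9-N8 forms as the one new bond, and it closes that ring. No bond between two atoms is lost. C9-N2 is drawn as a triple bond in the reactant and as a double bond in the product. N1-C4 rises to a double bond, and C4-N8 drops to a single bond. In the product, N8 is bonded to three atoms: C9, C4 and the cyclopropyl carbon. Only the level of the energy changes: the geometries are those of B3LYP-D3(BJ)/def2-SVP; a reaction energy is the difference between the reactant and the product, each at its lowest located minimum; all energies are electronic energies in the gas phase. The reaction energy of this step is -58.7 kcal/mol at M06-2X/def2-TZVP, -62.4 kcal/mol at ωB97M-V/def2-TZVP: the reaction energy shifts by -3.7 kcal/mol. Within the class, over 33 counted steps, the shift has its median at -3.8 kcal/mol; -4.3 kcal/mol to -3.4 kcal/mol holds eight of ten; this step, one of those counted, lies inside that span. For a further step of this class, take 3.8 kcal/mol off its reaction energy at M06-2X/def2-TZVP to estimate the one at ωB97M-V/def2-TZVP, allowing 0.5 kcal/mol (how far the span above reaches from its median); the margin is on the shift between the two levels alone, not on how accurate either level is. Applied to this step, the rule turns -58.7 kcal/mol into -62.5 kcal/mol (less 3.8 kcal/mol); at ωB97M-V/def2-TZVP the calculation gives -62.4 kcal/mol; the difference, 0.1 kcal/mol, is inside the margin.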